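Both paths begin with a five-membered ring ketone that carries a methyl group, a chlorophenyl group and one ring double bond, and both end with carbon monoxide gone and an open-chain diene left behind. The two starting structures are mirror images, `C[C@@H]1C(=O)CC=C1c1ccc(Cl)cc1` and `C[C@H]1C(=O)CC=C1c1ccc(Cl)cc1`, with the methyl group on a ring carbon next to the carbonyl. The hand drawn is arbitrary, as either enantiomer can take either path. With labels on the reacting atoms, the E-alkene case runs `C[C@@H:8]1[C:1](=[O:5])[CH2:3][CH:7]=[C:6]1c1ccc(Cl)cc1>>C/[CH:8]=[C:6](/c1ccc(Cl)cc1)[CH:7]=[CH2:3].[C-:1]#[O+:5]`.

Reading the atoms off that drawing, C1 is the carbonyl carbon and O5 its oxygen. C8 carries the methyl group, C6 carries the chlorophenyl group, C3 is the ring methylene, and C7 stands between C3 and C6. The carbonyl carbon has to let go on both sides: C8-C1 breaks and C3-C1 breaks. C8-C6 rises to a double bond, C7-C3 rises to a double bond, and C6-C7 drops to a single bond. C1 leaves with O5 as `[C-]#[O+]`.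

The list of changing bonds is identical on the two routes. The fork lies in the name of the double bond between C8 and C6: the E-alkene path gives `C=C/C(=C\C)c1ccc(Cl)cc1`, and the Z-alkene path gives `C=C/C(=C/C)c1ccc(Cl)cc1`.

A chemist looking at these drawings has three things to ask. How high is each barrier, and how large is the gap between them? How far has each breaking bond come at each transition state? How do the two sets of products compare in energy?

Start with where the saddle point falls on each route. By bond order is meant the Wiberg bond order in the IAO basis, by charge the IAO charge, at B3LYP-D3(BJ)/def2-SVP. For the two ring openings, the transition state is central in both paths.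

Now the heights. Energies are given in electronic energy at ωB97M-V/def2-TZVP//B3LYP-D3(BJ)/def2-SVP in the gas phase, unless something else is named, and a barrier is counted from the reactant at its lowest located minimum. Taking the two paths side by side, from the E-alkene path to the Z-alkene path the barrier in electronic energy above the reactant at its lowest located minimum at ωB97M-V/def2-TZVP//B3LYP-D3(BJ)/def2-SVP in the gas phase goes down by 3.9 kcal/mol, from 59.5 kcal/mol to 55.6 kcal/mol. The Z-alkene path is favoured over the E-alkene path, of the paths computed.

What sets the two saddle points apart? Take the bond from the carbonyl carbon to the ring methylene. In the calculation, the share of its change in bond order that C3-C1 has made at the E-alkene transition state, 66%, is larger than that at the Z-alkene transition state, 59%. How do the two breaking bonds stand against each other on the Z-alkene path? At the Z-alkene transition state, C3-C1 and C8-C1 are about equally far along.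

The other breaking bond and the charges at the saddle point get the same check. The two paths are about the same in the share of its change in bond order that C8-C1 has made, the charge on C8, the charge on C3 and the charge on C1, all at the transition state.

Then come the products, with the diene and carbon monoxide apart. The reaction energy in electronic energy between the separate, relaxed molecules of the two sides at ωB97M-V/def2-TZVP//B3LYP-D3(BJ)/def2-SVP in the gas phase on the Z-alkene path, 25.1 kcal/mol, is lower than that on the E-alkene path, 26.6 kcal/mol.

One last pair of barriers belongs beside the earlier pair: the barrier in electronic energy above the reactant at its lowest located minimum at B3LYP-D3(BJ)/def2-SVP in the gas phase on the E-alkene path, 57.0 kcal/mol, is higher than that on the Z-alkene path, 53.6 kcal/mol.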